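I begin with the drawing: `C1C[C:6](=[O+:7][O-:5])C1.Fc1ccc(C[SH:3])cc1>>Fc1ccc(C[S:3][C:6]2([O:7][OH:5])CCC2)cc1`. As drawn, from left to right, this step is an addition of the S-H bond of a single thiol molecule across a carbonyl oxide, computed in the gas phase.

I read the left molecule now. It holds a ring of four carbon atoms. C6 is one of those ring atoms, and two ring methylene groups stand next to it. C6 carries O7 through a double bond and has no hydrogen on it. O7 bears the formal plus charge. O5 is bonded to O7 and bears the formal minus charge.

Now the right molecule. S3 carries H3 and a methylene group. That methylene group is bonded to a benzene ring, and the ring carries a fluorine atom para to it.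

Then the other side of the arrow. The atoms now form one chain: S3, C6, O7, O5, H3. C6 stays in its ring. O7 keeps its bond to O5. The drawing there has no formal charges.

I commit to the bond list. C6-S3 forms. O5-H3 forms. S3-H3 breaks. C6-O7 drops to a single bond. So H3 moves from S3 to O5, and S3 joins C6.

Three things stay open: the place of the transition state, its height and the order of the bond changes. I fix two conventions. Energies are given in electronic energy at B3LYP-D3(BJ)/def2-SVP in the gas phase and a barrier is counted from the complex of the two partners, unless something else is named. By bond order is meant the Wiberg bond order in the IAO basis, by charge the IAO charge.

Where does the transition state lie? 23% of the stretch of the path in which the bonds change lies before the transition state. Judged by how far the bond changes have come at the transition state, 20% on average (under 40% early, over 60% late), the transition state is early; the per cent of the stretch says where it lies on the way, which is another measure.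

I put my eye on C6, S3, H3 and O5. At 23% of the stretch of the path in which the bonds change, the electronic energy at B3LYP-D3(BJ)/def2-SVP in the gas phase is 1.9 kcal/mol above the complex of the two partners, with C6-S3 at 2.76 Å (bond order 0.19), O5-H3 at 1.51 Å (0.24), S3-H3 at 1.47 Å (0.72).

How high is the barrier? The calculation gives a 1.9 kcal/mol barrier in electronic energy above the complex of the two partners at B3LYP-D3(BJ)/def2-SVP in the gas phase. Beside it stands a 3.4 kcal/mol barrier in electronic energy above the complex of the two partners at ωB97M-V/def2-TZVP//B3LYP-D3(BJ)/def2-SVP in the gas phase.

The path has a single stage.

Do the bonds change together or one after the other? Along the path O5-H3 and S3-H3 change together. O5-H3 is half changed at 31% of the stretch of the path in which the bonds change, and S3-H3 is half changed at 31% of that stretch. I take C6-S3 now. C6-S3 is half changed at 39% of that stretch.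

Now I look at C6, S3, H3 and O5 once more. At 96% of the stretch of the path in which the bonds change, the electronic energy at B3LYP-D3(BJ)/def2-SVP in the gas phase is 28.0 kcal/mol below the complex of the two partners, with C6-S3 at 2.02 Å (bond order 0.86), O5-H3 at 0.99 Å (0.78), S3-H3 at 2.18 Å (0.10).

The point at 96% of that stretch is not the path's end: its energy stands 6.7 kcal/mol above the minimum at the product end of the path. The step has a reaction energy that comes to -34.7 kcal/mol in electronic energy between the minima at the two ends of the path at B3LYP-D3(BJ)/def2-SVP in the gas phase.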